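`C[CH:2](C=O)[O:7][CH2:1][CH3:8]`

I start with the ring. Five atoms carry the whole event: C2, H2, C8, C1, O7. I trace it round. C2 holds H2. H2 goes over to C8. C8 is bonded to C1. C1 is bonded to O7. O7 is bonded back to C2. That closes the loop.

Now the molecule itself. The reactant is `C[CH:2](C=O)[O:7][CH2:1][CH3:8]`. C2 bears a methyl group, the aldehyde group, H2 and the ether oxygen O7. On the other side of O7 stands the ethyl group, with C1 as its methylene carbon and C8 as its methyl end.

The products are `C/[C:2](=C\[O-])[O+:7]=[CH2:1]` and `[CH4:8]`. I read the changes off the drawings. C8-H2 forms. C1-C8 breaks. C2-H2 breaks. The methyl end C8 leaves with H2 as methane. What stays behind is drawn with a positive formal charge on O7 and a negative one on the former aldehyde oxygen. C1-O7 rises to a double bond in the drawing, as does the bond from C2 to the aldehyde carbon, and the aldehyde C=O drops to a single bond.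

My questions are these. Where along the path does the transition state lie? Do the three bond changes run through one stage or through several? How far has each bond come at the top? How high is the top?

I need two conventions in place. For the bonds, by bond order is meant the Wiberg bond order in the IAO basis, by charge the IAO charge. For the energies, unless something else is named, an energy here is an electronic energy at B3LYP-D3(BJ)/def2-SVP in the gas phase, and a barrier is counted from the minimum at the reactant end of the path.

I walk the path from the reactant end. At the start of the stretch I look at the gap between C8 and H2 across the ring, and at the two bonds that are to break. The calculation gives a point there: 4% into the stretch of the path in which the bonds change, the electronic energy at B3LYP-D3(BJ)/def2-SVP in the gas phase stands at 35.6 kcal/mol above the minimum at the reactant end of the path; C8-H2 is 1.96 Å long (bond order 0.03), C1-C8 is 1.91 Å long (0.93), C2-H2 is 1.10 Å long (0.86).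

Next I ask where each bond passes its midpoint. By the calculation, C1-C8 reaches half of its change at 49% of the stretch of the path in which the bonds change, and C2-H2 reaches half of its change at 50% of that stretch. For the new bond, C8-H2 reaches half of its change at 52% of that stretch.

Now the top. Where is it? The calculation finds that the transition state comes at 53% of that stretch. On its character, judged by how far the bond changes have come, the transition state is central.

How do the bonds compare there? For the two bonds that break, C1-C8 and C2-H2 are about equally far along at the transition state. For the two bonds at the hydrogen, C2-H2 and C8-H2 are about equally far along at the transition state.

And the number of stages? According to the calculation, the path has a single stage.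

Now the height. The calculation gives a barrier of 82.6 kcal/mol in electronic energy above the minimum at the reactant end of the path at B3LYP-D3(BJ)/def2-SVP in the gas phase. With the second method on the same geometry it gives a barrier of 91.2 kcal/mol in electronic energy above the minimum at the reactant end of the path at ωB97M-V/def2-TZVP//B3LYP-D3(BJ)/def2-SVP in the gas phase.

I go on to the product end. There I look at the methane fragment. How long is its new bond to H2? How wide are the gaps from C8 to C1 and from H2 to C2? And where does the energy stand? The calculation gives a point close to the end of the stretch: 98% into the stretch of the path in which the bonds change, the electronic energy at B3LYP-D3(BJ)/def2-SVP in the gas phase stands at 63.5 kcal/mol above the minimum at the reactant end of the path; C8-H2 is 1.10 Å long (bond order 0.92), C1-C8 is 2.59 Å long (0.06), C2-H2 is 2.01 Å long (0.05).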